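On seeing the two structures, the forecaster thought of a hydroxyl group handed over from one end of a three-carbon unit to the other. Look at them yourself: the reactant is `C/[C:3](N)=[C:7](/C)[C:6](C)(C)[OH:2]` and the product is `C[C:3](N)([OH:2])[C:7](C)=[C:6](C)C`. What can you read off the drawings? O2 is bonded to C6 in the reactant and to C3 in the product. C6-O2 breaks and C3-O2 forms. C7-C3 drops to a single bond, and C6-C7 rises to a double bond. The reacting atoms O2, C3, C7 and C6 make a ring of four atoms at the transition state.

How did the forecaster reason from there? The forecaster argued that the two methyl groups on the carbon giving up the oxygen would steady the positive character growing there. It reasoned that the amino group on the receiving carbon would feed electron density toward the new bond and ease the small ring somewhat. The forecaster judged a four-centre shift of this kind to be costly all the same, since the oxygen would have to be bound weakly to both carbons at once. It therefore expected the barrier to be high, and it thought that the two kinds of substituent would take only a small amount off it.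

What of the position of the transition state? The forecaster reasoned that what the reactant gives up and what the product gets would roughly balance. From that balance it expected a central transition state. It expected the two carbon-oxygen distances to be almost equal and both stretched, and it guessed the breaking one to be the slightly longer of the two.

Now turn to the calculation, geometry first. At the saddle point the calculation gives lengths of 2.47 Å for C3-O2 and 2.43 Å for C6-O2 at the transition state. How far has each bond changed there? You need a definition for that: by bond order is meant the Wiberg bond order in the IAO basis, by charge the IAO charge, at B3LYP-D3(BJ)/def2-SVP on the data set's geometries. On the bond that breaks, C6-O2 has made 76% of its change in bond order at the transition state, and on the bond that forms, C3-O2 has made 21% of its change in bond order. On the pair as a whole, the two forming and breaking bonds have made 49% of their change in bond order on average. The oxygen itself appears in the calculation as O2 with a charge of -0.90 e.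

Next you want energies, and you need their convention: the level is B3LYP-D3/TZVP in the gas phase and the energies are given in electronic energy, unless something else is named; a barrier is counted from the reactant as the data set optimised it on its own. The saddle point and the energies, at B3LYP-D3/TZVP, come from the RGD1 data set, which assigned the saddle point to this reaction with a trained classifier and reports no path followed from it at a DFT level; ours, on the data set's geometries, are the bond orders and charges, at B3LYP-D3(BJ)/def2-SVP. For the forward direction the calculation gives a barrier of 47.3 kcal/mol in electronic energy at B3LYP-D3/TZVP in the gas phase (above the reactant as the data set optimised it on its own). For the balance between the two sides it gives a reaction energy of -0.8 kcal/mol in electronic energy at B3LYP-D3/TZVP in the gas phase (between the molecules of the two sides, each as the data set optimised it on its own). For the way back it gives a reverse barrier in electronic energy at B3LYP-D3/TZVP in the gas phase (above the product as the data set optimised it on its own) that comes to 48.1 kcal/mol.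

Now go through the items one by one. On the height of the barrier: the blind forecast of 38.0 kcal/mol for the barrier in electronic energy at B3LYP-D3/TZVP in the gas phase (above the reactant as the data set optimised it on its own) lies 9.3 kcal/mol under the calculated value. On the bond that forms: the blind forecast of 2.05 Å for C3-O2 at the transition state is 0.42 Å shorter than the calculated value. On the bond that breaks: the forecast of 2.12 Å for C6-O2 is 0.31 Å shorter than the calculated value. On the position of the transition state: the blind forecast that the transition state would be central holds: the saddle point is central.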